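The forecaster could see the drawn structures, the bonds that change, the level, the medium and the question asked; it could see no number of the calculation. The step as drawn is `CO[C:5]1=[CH:1][CH:7]=[CH:4][CH2:6][S:2]1>>CO[C:5](/[CH:1]=[CH:7]\[CH:4]=[CH2:6])=[S:2]`. The reactant is a six-membered ring of S2, C5, C1, C7, C4 and C6. C5 carries the methoxy group and is bonded to S2 and C1. C6 is the saturated ring carbon, a methylene bonded to S2 and C4. The drawn double bonds of the ring are C1-C5 and C4-C7. As drawn, from left to right, this step is a six-electron ring opening of a 2H-thiopyran, in which the bond from sulfur to the saturated ring carbon breaks, to an open-chain thiocarbonyl compound with a cis middle double bond. Reading the two drawings side by side, S2-C6 breaks, S2-C5 rises to a double bond, C6-C4 rises to a double bond and C7-C1 rises to a double bond, while C4-C7 drops to a single bond and C1-C5 drops to a single bond. The open chain carries the methoxy group on C5, now the thiocarbonyl carbon, and ends in a methylene at C6.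

The forecaster reasoned that the carbon-sulfur pi bond gained in the product would be weak compared with the carbon-sulfur single bond lost. It expected the open chain to be not strongly favoured over the ring, and it thought the reaction should be roughly thermoneutral to mildly uphill. The forecaster argued that this should push the barrier up. It also reasoned that the oxygen lone pair of the methoxy group on C5 would conjugate with the developing thiocarbonyl and would ease the transition state. The forecaster concluded that these two effects would leave a barrier somewhat above those of oxygen analogues. On the geometry the forecaster reasoned that S2-C6 would have to lengthen before the pi system could reorganize. It guessed a stretched length for S2-C6 at the transition state. It expected the ring to be noticeably opened at that point but still clearly cyclic. It reasoned that a step close to thermoneutral should place the transition state near the midpoint of the bond-breaking coordinate. It concluded that the position would be central.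

The calculation locates a saddle point with a single imaginary frequency of 376i cm-1. The energies of the path come next. Unless the sentence names something else, read every energy as electronic energy at ωB97M-V/def2-TZVP on geometries from B3LYP-D3(BJ)/def2-SVP in the gas phase and every barrier as measured from the reactant at its lowest located minimum. The open chain stands against the ring with a reaction energy of 6.3 kcal/mol between the reactant and the product, each at its lowest located minimum, in electronic energy at ωB97M-V/def2-TZVP//B3LYP-D3(BJ)/def2-SVP in the gas phase. How high is the climb to the saddle point? One set of structures, the saddle point and the minima on both sides as optimised at B3LYP-D3(BJ)/def2-SVP, gives a barrier in electronic energy above the reactant at its lowest located minimum in the gas phase of 18.1 kcal/mol at B3LYP-D3(BJ)/def2-SVP, 24.0 kcal/mol at M06-2X/6-31G(d), 25.0 kcal/mol at M06-2X/def2-TZVP, 21.4 kcal/mol at PBE0-D3(BJ)/def2-SVP and 25.8 kcal/mol at ωB97M-V/def2-TZVP. The blind forecast of 29.0 kcal/mol for the barrier in electronic energy above the reactant at its lowest located minimum at ωB97M-V/def2-TZVP//B3LYP-D3(BJ)/def2-SVP in the gas phase proved 3.2 kcal/mol too high.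

The surrounding medium is the next question. The barrier, counted from the reactant at its lowest located minimum, moves by 0.5 kcal/mol on the way from the gas phase into the SMD (solvation model based on density) continuum model of toluene, at B3LYP-D3(BJ)/def2-SVP, in electronic energy: the two values count as about the same. The barrier, counted from the reactant at its lowest located minimum, rises by 1.1 kcal/mol on the way from the gas phase into the SMD (solvation model based on density) continuum model of acetonitrile, at B3LYP-D3(BJ)/def2-SVP, in electronic energy.

Back at the structures, the bond that breaks comes up for inspection. The optimised structures have S2-C6 measuring 1.84 Å at the reactant end of the path, then S2-C6 measuring 2.41 Å at the transition state. The forecast of 2.35 Å for S2-C6 proved 0.06 Å too short, which counts as a hit.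

The other bonds need a second measure. By bond order is meant the Wiberg bond order in the IAO basis, by charge the IAO charge, at B3LYP-D3(BJ)/def2-SVP. The saddle point has S2-C6 with a bond order of 0.43 at the transition state. The same structure shows S2-C5 with a bond order of 1.37, C6-C4 with a bond order of 1.45 and C7-C1 with a bond order of 1.44. It also shows C4-C7 with a bond order of 1.39 and C1-C5 with a bond order of 1.31. The atoms of the breaking bond can also be followed by charge. The sulfur end has S2 with a charge of 0.13 e at the reactant end of the path, then S2 with a charge of -0.10 e at the transition state. The carbon end has C6 with a charge of -0.31 e at the reactant end of the path, then C6 with a charge of -0.20 e at the transition state. Along the path the bonds change in one stage.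

What remains is the place of the saddle point on the path. S2-C6 has covered 60% of the way to its product bond order at the transition state. The blind forecast that the transition state would be central does not hold: the transition state is late.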